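Start with the groups on the reacting atoms in `Clc1ccc([N:5]=[N+:9]=[N-:8])cc1.N#C[C:6](C#N)=[CH2:3]>>N#C[C:6]1(C#N)[N:8]=[N:9][N:5](c2ccc(Cl)cc2)[CH2:3]1`. N5 carries a benzene ring with a chlorine on it, N8 is the bare end of the azide, C6 carries two cyano groups, and C3 is a plain methylene end.

As drawn, from left to right, this step is a 1,3-dipolar cycloaddition of an azide to an alkene.

What must change? N5-C3 forms, N8-C6 forms, and C3-C6 and N5-N9 each drop to a single bond. Read the product and you find a five-membered ring.

What would you predict from the drawing alone? The forecaster reasoned that two pi bonds traded for two sigma bonds would release energy. It also expected the cyano groups on C6 to lose their conjugation, and it thought that loss would temper the energy released. The forecaster argued that these two groups would make the alkene very electron-poor. That pull should bring the barrier below that of an azide meeting an unactivated alkene. It judged that bringing N8 onto the doubly substituted C6 would still keep a barrier in place.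

So how high is the barrier? The level is ωB97M-V/def2-TZVP//B3LYP-D3(BJ)/def2-SVP in the gas phase, the energies are given in electronic energy and a barrier is counted from the separated molecules, unless something else is named. Here the calculation gives a barrier of 15.7 kcal/mol above the separated molecules, in electronic energy at ωB97M-V/def2-TZVP//B3LYP-D3(BJ)/def2-SVP in the gas phase. The blind forecast of 16.0 kcal/mol for the barrier in electronic energy above the separated molecules at ωB97M-V/def2-TZVP//B3LYP-D3(BJ)/def2-SVP in the gas phase proved 0.3 kcal/mol too high, which counts as a hit.

Is that the only number you can quote? A second count gives a barrier of 20.4 kcal/mol above the complex of the two partners, in electronic energy at ωB97M-V/def2-TZVP//B3LYP-D3(BJ)/def2-SVP in the gas phase. How far apart do the two zeros lie? Counted from the complex of the two partners the barrier in electronic energy at B3LYP-D3(BJ)/def2-SVP in the gas phase is 6.4 kcal/mol higher than counted from the separated molecules. Keep basis-set superposition in mind: with a double-zeta basis, partners that sit close use each other's basis functions, so the complex and the saddle point both come out a few kcal/mol too low relative to the separated molecules.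

Now hold the structures still and change the method. Keeping the structures of the saddle point and of the minima on both sides as B3LYP-D3(BJ)/def2-SVP gave them, the barrier in electronic energy above the separated molecules in the gas phase is 10.9 kcal/mol at B3LYP-D3(BJ)/def2-SVP, 13.8 kcal/mol at M06-2X/6-31G(d), 17.7 kcal/mol at M06-2X/def2-TZVP, 13.8 kcal/mol at ωB97X-D/def2-SVP and 15.7 kcal/mol at ωB97M-V/def2-TZVP. Take each of the other methods in turn, beginning with the small basis. Here, with B3LYP-D3(BJ)/def2-SVP as the reference, M06-2X/6-31G(d)//B3LYP-D3(BJ)/def2-SVP gives a barrier, counted from the separated molecules, that is 2.9 kcal/mol higher, in electronic energy in the gas phase. Moving to the larger basis, with B3LYP-D3(BJ)/def2-SVP as the reference, M06-2X/def2-TZVP//B3LYP-D3(BJ)/def2-SVP gives a barrier, counted from the separated molecules, that is 6.8 kcal/mol higher, in electronic energy in the gas phase. For the remaining comparison, with B3LYP-D3(BJ)/def2-SVP as the reference, ωB97X-D/def2-SVP//B3LYP-D3(BJ)/def2-SVP gives a barrier, counted from the separated molecules, that is 2.9 kcal/mol higher, in electronic energy in the gas phase.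

Where does the step lead? The path shows a reaction energy of -15.5 kcal/mol between the minima at the two ends of the path, in electronic energy at ωB97M-V/def2-TZVP//B3LYP-D3(BJ)/def2-SVP in the gas phase. It also shows a reaction energy of -10.0 kcal/mol between the minima at the two ends of the path, in electronic energy at B3LYP-D3(BJ)/def2-SVP in the gas phase. The two sides have a reaction energy of -20.2 kcal/mol between the separate, relaxed molecules of the two sides, in electronic energy at ωB97M-V/def2-TZVP//B3LYP-D3(BJ)/def2-SVP in the gas phase. The blind forecast of -36.0 kcal/mol for the reaction energy in electronic energy between the separate, relaxed molecules of the two sides at ωB97M-V/def2-TZVP//B3LYP-D3(BJ)/def2-SVP in the gas phase proved 15.8 kcal/mol too low.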